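Which groups sit on the reacting atoms of `C[C:7](=[O:1])/[CH:2]=[C:9](/c1ccccc1)[CH3:3]>>C/[C:7]([OH:1])=[CH:2]/[C:9](c1ccccc1)=[CH2:3]`? The reactant `C[C:7](=[O:1])/[CH:2]=[C:9](\[CH3:3])c1ccccc1` is an enone. Its carbonyl carbon C7 bears O1 through a double bond and also carries a methyl group. C2 carries one hydrogen and is joined to C7 by a single bond and to C9 by a double bond. C9 bears a phenyl ring and the methyl group of C3, and H3 is one of the three hydrogens on C3.

As drawn, from left to right, this step is a [1,5] sigmatropic shift of hydrogen from a methyl group, cis to the carbonyl group, to the oxygen of an enone or enal, giving a dienol.

Which bonds are drawn differently on the two sides? The H3-C3 bond breaks and the H3-O1 bond forms. Along the chain between these two ends, C7-O1 drops to a single bond, C2-C7 rises to a double bond, C9-C2 drops to a single bond and C3-C9 rises to a double bond.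

What is new in the product? In the dienol `[CH2:3]=[C:9](/[CH:2]=[C:7](/C)[OH:1])c1ccccc1`, O1 bears the former H3 as a hydroxyl group, and C3 is a methylene end with two hydrogens.

Harmonic frequencies, geometries and energies all come from B3LYP-D3(BJ)/def2-SVP, gas phase; both barriers are heights above the reactant at its lowest located minimum; throughout this class one molecule passes through the saddle point. The zero-point energy is the vibrational energy left at absolute zero; the saddle point's share less the starting point's is added to the electronic barrier.

With zero-point energy the barrier of this step reads 23.5 kcal/mol, in electronic energy 26.2 kcal/mol: they differ by the correction, -2.7 kcal/mol. In the 225 steps counted for this class the median correction is -2.6 kcal/mol, four in five from -2.8 kcal/mol to -2.5 kcal/mol; this step's correction lies inside that range.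

Taking 2.6 kcal/mol off the electronic barrier of each of these steps gave the one with zero-point energy to within 0.2 kcal/mol in at least four cases in five: the margin to keep. The rule's answer for this step is 23.6 kcal/mol, the calculated barrier 23.5 kcal/mol; they part by 0.1 kcal/mol: inside the margin.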